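`Cl[C:1]#[N+:2][O-:3].O=C(c1ccco1)[CH:6]=[CH2:9]`

The ring of atoms in which the bonds change has five members at the saddle point of this step, C1, N2, O3, C9 and C6, and the reaction as drawn shows where each of them comes from: `Cl[C:1]#[N+:2][O-:3].O=C(c1ccco1)[CH:6]=[CH2:9]>>O=C(c1ccco1)[C@@H:6]1[C:1](Cl)=[N:2][O:3][CH2:9]1`. One partner is `[O-:3][N+:2]#[C:1]Cl`, a nitrile oxide: a chain of three atoms in which C1 carries a chlorine and is triply bonded to N2, and N2 is singly bonded to O3. As drawn, N2 bears a formal positive charge and O3 a formal negative one. The other partner is `[CH2:9]=[CH:6]C(=O)c1ccco1`, a ketone whose carbonyl carbon carries a furan ring on one side and a vinyl group on the other. In that vinyl group, C6 is the carbon attached to the carbonyl carbon and bears one hydrogen, and C9 is the methylene end. The two ends of the three-atom chain are C1 and O3, and the two carbons of the vinyl group are C6 and C9. The product fixes the pairing: `O=C(c1ccco1)[C@H:6]1[CH2:9][O:3][N:2]=[C:1]1Cl` has C1 joined to C6 and O3 joined to C9. In that product, C1 keeps its chlorine and stands in a double bond to N2, N2 stays joined to O3, and C9 is a methylene group between O3 and C6. C6 keeps the carbonyl group with its furan ring and is a stereocentre as drawn. The chlorine, the carbonyl group and the furan ring are carried along on their atoms, and no bond within them is among those that change. At the saddle point in the calculation, the ketone's carbonyl group is s-cis to the reacting C6-C9 double bond. Energies are electronic, at B3LYP-D3(BJ)/def2-SVP; the barrier is counted from the complex of the two partners; each number in a solvent rests on single points at the gas-phase geometries and is set against the gas phase; 0.5 kcal/mol or less counts as about the same. The calculation gives this step a barrier of 8.1 kcal/mol in the gas phase. Acetonitrile raises the barrier by 1.0 kcal/mol in the conductor-like model and raises it by 0.6 kcal/mol in SMD. Toluene raises the barrier by 0.5 kcal/mol in the conductor-like model and raises it by 0.4 kcal/mol in SMD: both count as about the same as in the gas phase. Between the two solvents in the conductor-like model the barrier differs by 0.5 kcal/mol, which counts as about the same. Charges are IAO charges. The labelled atoms are C1, the carbon bearing the chlorine, N2 and O3, the nitrogen and oxygen of the nitrile oxide, and C6 and C9, the two carbons of the vinyl group; at these atoms C1-C6 and O3-C9 form, C6-C9 drops to a single bond and C1-N2 drops to a double bond. At the transition state the labelled atoms bear 0.23 e less charge, signs aside, than at the reactant end of the path. Take 100 steps computed alike whose labelled atoms bear over 0.10 e less charge, signs aside, at the transition state: acetonitrile in the conductor-like model lowers the barrier in 31 of them, leaves it about the same in 36 and raises it in 33; this step is among the 33 with the higher barrier; in SMD acetonitrile raises this step's barrier.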